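`COC(=O)C[C:8]#[N+:9][S-:7].C[CH:1]=[CH2:4]>>COC(=O)C[C:8]1=[N:9][S:7][C@H:1](C)[CH2:4]1`

`COC(=O)C[C:8]#[N+:9][S-:7].c1coc([CH:1]=[CH2:4])c1>>COC(=O)C[C:8]1=[N:9][S:7][C@H:1](c2ccco2)[CH2:4]1`

Each of the two reactions drawn here, read from left to right, is a 1,3-dipolar cycloaddition of a nitrile sulfide to an alkene.

The single change between the two structures is the group on C1: a methyl group in the methyl member, a 2-furyl group in the 2-furyl member. The 2-furyl group is a five-membered ring of four carbons and one oxygen. Its attachment to C1 runs through the ring carbon next to that oxygen. The alkene is thus propene in the methyl member and a furan with a vinyl group in the 2-furyl member. In both, C1 is the substituted alkene carbon and C4 the terminal methylene carbon. The nitrile sulfide is the same molecule in both members: C8 is triply bonded to N9, which has a formal positive charge, and N9 is bonded to S7, which has a formal negative charge. C8 also bears a methylene group attached to a methyl ester group. In each reaction C8-C4 forms and S7-C1 forms, and the drawing has no bond that breaks. C8-N9 is triple in the reactant and double in the product, and C4-C1 drops to a single bond. The varied group therefore sits directly on a reacting atom, one that gains a bond to S7. Each product is a dihydroisothiazole, a five-membered ring holding one sulfur and one nitrogen bonded to each other. In that product C8 is doubly bonded to N9, C4 is a ring methylene, and C1 is a stereocentre bearing the methyl group or the 2-furyl group.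

No structure is optimised anew for either level: the geometries are those of B3LYP-D3(BJ)/def2-SVP; the two barriers have one kind of zero: the separated molecules; no lower barrier is named where the two lie within 1.0 kcal/mol; the kind of energy and the medium stay the same throughout: electronic energy, in the gas phase.

At M06-2X/def2-TZVP, the methyl member has a barrier of 10.3 kcal/mol and the 2-furyl member one of 8.6 kcal/mol, a gap of 1.7 kcal/mol with the 2-furyl member as the lower.

For the methyl member the barrier at ωB97M-V/def2-TZVP is 9.2 kcal/mol, for the 2-furyl member it is 7.5 kcal/mol; between the two lies a gap of 1.7 kcal/mol, the 2-furyl member being the lower.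

From M06-2X/def2-TZVP to ωB97M-V/def2-TZVP the methyl member's barrier moves by -1.1 kcal/mol and the 2-furyl member's by -1.1 kcal/mol: taken as the 2-furyl member's barrier less the methyl member's, the gap is -1.7 kcal/mol before the change and after, no move to the tenth.

With 1,039 pairs of 586 reactions of this class counted, 1.3 kcal/mol is the median size of a barrier's move and 0.3 kcal/mol that of a gap's; eight of ten gaps move by 0.5 kcal/mol or less; the order that is called at M06-2X/def2-TZVP, in 696 pairs, stands at ωB97M-V/def2-TZVP in 641, is turned round in none and is too close to call in 55; this pair is among those counted.

Turning to a further pair of the class, the estimate of the gap at ωB97M-V/def2-TZVP is the gap at M06-2X/def2-TZVP, to within 0.5 kcal/mol in eight cases of ten; a barrier by itself moves by 1.3 kcal/mol in the median, at least twice as far as a gap (0.3 kcal/mol); none of these numbers says how accurate either level is.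

For this pair the gap's move is 0.0 kcal/mol: within the 0.5 kcal/mol of eight in ten; the order of the two holds, with the 2-furyl member the lower at M06-2X/def2-TZVP as at ωB97M-V/def2-TZVP.

How often such an estimate holds was counted on some computed cases of the class; for further cases it may hold less often.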